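How high is the barrier when this diazo imine closes to a triazole, and how far does that figure differ from one set of surroundings to the next?

Take the reaction as drawn, `CC(=O)Oc1ccc(/[N:4]=[CH:3]/[C:2](C)=[N+:1]=[N-:5])cc1>>CC(=O)Oc1ccc(-[n:4]2[cH:3][c:2](C)[n:1][n:5]2)cc1`. Let us read the left side slowly, beginning at N4, the imine nitrogen. N4 carries a benzene ring, and para to N4 on that ring stands an acetoxy group, an ester joined through its oxygen. N4 is doubly bonded to C3, a carbon with one hydrogen. C3 is joined by a single bond to C2, and C2 bears a methyl group and the diazo unit. In that unit N1 stands next to C2 and N5 is the end atom, with a formal plus charge on N1 and a formal minus charge on N5.

Now walk along the chain: N4, C3, C2, N1, N5. The two end atoms of that chain are N4 and N5, and the right side shows them bonded to each other. The triazole on the right has a ring of five atoms, all of them from the chain, and its formal charges are gone. The hydrogen stays on C3, the methyl group stays on C2 and the benzene ring stays on N4, now a ring nitrogen. The acetoxy group is drawn alike on both sides, so the change is confined to the chain. Every atom of the left side reappears on the right, so one molecule simply rearranges into its isomer.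

The question of height is therefore a question about the saddle point that links these two structures. Energies are electronic, at B3LYP-D3(BJ)/def2-SVP; the barrier is counted from the minimum at the reactant end of the path; each number in a solvent rests on single points at the gas-phase geometries and is set against the gas phase; 0.5 kcal/mol or less counts as about the same. For this closure the calculation arrives at a barrier of 6.7 kcal/mol in the gas phase. In the conductor-like model acetonitrile raises the barrier by 0.8 kcal/mol and toluene raises it by 0.5 kcal/mol: the second counts as about the same as in the gas phase. In SMD acetonitrile raises the barrier by 0.2 kcal/mol and toluene lowers it by 0.2 kcal/mol: both count as about the same as in the gas phase. For toluene SMD leaves the barrier 0.7 kcal/mol below the conductor-like model's, the larger of the two gaps between the models. By charge is meant the IAO charge. The labelled atoms are the imine nitrogen N4, the imine carbon C3, the diazo carbon C2 and the diazo nitrogens N1 and N5: N4-N5 forms, N4-C3 and C2-N1 drop to single bonds, C3-C2 rises to a double bond, and N1-N5 changes its bond order. The labelled atoms bear 0.24 e less charge, whatever its sign, at the transition state than at the reactant end of the path. Take 100 steps computed alike whose labelled atoms bear over 0.10 e less charge, signs aside, at the transition state: acetonitrile in the conductor-like model lowers the barrier in 31 of them, leaves it about the same in 35 and raises it in 34; this step is among the 34 with the higher barrier; in SMD acetonitrile leaves this step's barrier about the same.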